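How high is the barrier for this step, and how far does that number differ from one level of theory to another?

Let us take it slowly and look at the two molecules as drawn. In `COC[NH2+:5][BH3-:4]`, N5 carries a formal plus charge, B4 carries a formal minus charge, and the two atoms are bonded to each other. N5 bears H5, a second hydrogen and a methoxymethyl group, while B4 bears H4 and two further hydrogens. In `C[C:1](C)=[N:6]CC#N`, C1 carries two methyl groups and a double bond to N6, and N6 bears a cyanomethyl group. The whole step is drawn as `COC[NH2+:5][BH3-:4].C[C:1](C)=[N:6]CC#N>>COC[NH:5][BH2:4].C[CH:1](C)[NH:6]CC#N`.

The step drawn here, read from left to right, is a transfer of two hydrogens from an amine borane to an imine.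

Now read the labels across the arrow. H5 moves from N5 to N6, so H5-N6 forms and H5-N5 breaks. H4 moves from B4 to C1, so H4-C1 forms and B4-H4 breaks. C1-N6 drops to a single bond. Two questions are now open. How high does the saddle point of this change stand above the two separate molecules? And what does the reaction energy come to at each level?

The saddle point and the minima on both sides were optimised at B3LYP-D3(BJ)/def2-SVP. Every other level here is a single-point energy on those structures.

What follows is electronic energy at B3LYP-D3(BJ)/def2-SVP in the gas phase, with each barrier counted from the separated molecules, wherever nothing else is named. The calculation gives the step a barrier of 4.4 kcal/mol above the separated molecules, in electronic energy at B3LYP-D3(BJ)/def2-SVP in the gas phase. Across the whole step, the computed result is a reaction energy that comes to -28.5 kcal/mol between the separate, relaxed molecules of the two sides, in electronic energy at B3LYP-D3(BJ)/def2-SVP in the gas phase.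

Two further levels remain, M06-2X/def2-TZVP and PBE0-D3(BJ)/def2-TZVP. What does the first of them say? The step carries a barrier of 11.4 kcal/mol above the separated molecules, in electronic energy at M06-2X/def2-TZVP//B3LYP-D3(BJ)/def2-SVP in the gas phase. From one side of the arrow to the other, the calculation arrives at a reaction energy that comes to -28.9 kcal/mol between the separate, relaxed molecules of the two sides, in electronic energy at M06-2X/def2-TZVP//B3LYP-D3(BJ)/def2-SVP in the gas phase. Going from B3LYP-D3(BJ)/def2-SVP to M06-2X/def2-TZVP//B3LYP-D3(BJ)/def2-SVP, in electronic energy in the gas phase, raises the barrier, counted from the separated molecules, by 7.0 kcal/mol.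

What about the second? Here the step carries a barrier of 7.1 kcal/mol above the separated molecules, in electronic energy at PBE0-D3(BJ)/def2-TZVP//B3LYP-D3(BJ)/def2-SVP in the gas phase. For the two sides of the arrow, the computed value is a reaction energy that comes to -27.1 kcal/mol between the separate, relaxed molecules of the two sides, in electronic energy at PBE0-D3(BJ)/def2-TZVP//B3LYP-D3(BJ)/def2-SVP in the gas phase. Going from B3LYP-D3(BJ)/def2-SVP to PBE0-D3(BJ)/def2-TZVP//B3LYP-D3(BJ)/def2-SVP, in electronic energy in the gas phase, raises the barrier, counted from the separated molecules, by 2.7 kcal/mol.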